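Student: When somebody quotes the barrier of this rearrangement, which number do they mean?

Tutor: Start with the drawing, `C[C:2](=[CH2:6])[O:8][CH2:7]/[CH:5]=[CH:4]/c1ccoc1>>C[C:2]([CH2:6][C@H:4](c1ccoc1)[CH:5]=[CH2:7])=[O:8]`. C2 carries a methyl group, the methylene end C6 and the ether oxygen O8. O8 is bonded to the methylene C7, and C7 leads through C5 to C4, which bears a furan ring attached at a ring carbon. C6-C4 forms and O8-C7 breaks. C2-O8 rises to a double bond and C7-C5 rises to a double bond. C6-C2 drops to a single bond and C5-C4 drops to a single bond. At the transition state the reacting atoms form a ring of six atoms, a chair.

The forecaster reasoned that the methyl group on C2 and the furan ring on C4 should both make the climb easier than in an unsubstituted ether of this type. It reasoned that the conjugation lost between the furan ring and the double bond would take back a part of that help. For the reaction energy, the forecaster expected the new ketone carbonyl and the new carbon-carbon bond to release energy. It thought that the lost conjugation and the terminal alkene would trim the release a bit.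

Now a convention is needed: the level is ωB97M-V/def2-TZVP//B3LYP-D3(BJ)/def2-SVP in the gas phase and the energies are given in electronic energy, unless something else is named; a barrier is counted from the reactant at its lowest located minimum. The saddle point then stands at a barrier in electronic energy above the reactant at its lowest located minimum at ωB97M-V/def2-TZVP//B3LYP-D3(BJ)/def2-SVP in the gas phase that comes to 33.7 kcal/mol. The blind forecast of 26.0 kcal/mol for the barrier in electronic energy above the reactant at its lowest located minimum at ωB97M-V/def2-TZVP//B3LYP-D3(BJ)/def2-SVP in the gas phase lies 7.7 kcal/mol under the calculated value. As for the two ends of the step, the blind forecast of -17.0 kcal/mol for the reaction energy in electronic energy between the separate, relaxed molecules of the two sides at ωB97M-V/def2-TZVP//B3LYP-D3(BJ)/def2-SVP in the gas phase lies 0.6 kcal/mol under the calculated value and counts as a hit.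

Next, the kind of energy. With vibrations included, going from electronic energy to electronic energy with zero-point energy at B3LYP-D3(BJ)/def2-SVP in the gas phase lowers the barrier, counted from the reactant at its lowest located minimum, by 1.5 kcal/mol. With the thermal terms, going from electronic energy to enthalpy at B3LYP-D3(BJ)/def2-SVP in the gas phase lowers the barrier, counted from the reactant at its lowest located minimum, by 1.9 kcal/mol. With the entropy term, going from electronic energy to free energy (harmonic, 1 atm) at B3LYP-D3(BJ)/def2-SVP in the gas phase moves the barrier, counted from the reactant at its lowest located minimum, by 0.5 kcal/mol, which counts as about the same.

The treatment of low modes after Grimme lets each vibration's entropy lie between that of a harmonic oscillator and that of a free rotor, closer to the rotor the softer the vibration is, while zero-point energy and enthalpy stay harmonic. Handled in this way, the same saddle point has a barrier in free energy (low modes after Grimme, 1 M) above the reactant at its lowest located minimum at ωB97M-V/def2-TZVP//B3LYP-D3(BJ)/def2-SVP in the gas phase that comes to 32.8 kcal/mol.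

Finally, the starting point of the count. Followed back along its own path, the saddle point has a barrier in electronic energy above the minimum at the reactant end of the path at ωB97M-V/def2-TZVP//B3LYP-D3(BJ)/def2-SVP in the gas phase that comes to 28.6 kcal/mol.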